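The forecaster had the two drawn structures, the list of bonds that change, and the method to be used. It had no geometry of the saddle point and no energy. The reactant is `[H]/[N:2]=[C:9]([C:7](N)=O)/[CH:1]=[CH:6]\N` and the product is `N[C:7](=O)[CH:6](N)[CH:1]=[C:9]=[NH:2]`.

What can be read off these drawings? The carboxamide carbon C7 is bonded to the imine carbon C9 in the reactant. C9 is joined to C1, and C1 is joined to C6, the carbon that bears the amino group. In the product C7 is found on C6. C7-C9 breaks and C7-C6 forms. C9-C1 rises to a double bond, and C1-C6 drops to a single bond. C6 ends as a saturated carbon with the amino group and the carboxamide on it.

How did the forecaster picture the crossing? The forecaster pictured C7 bridging C9 and C6 at once. It reasoned that the migrating carbon would find no good way to use its orbitals in such a bridge. The forecaster thought the carbonyl group might help by taking up electron density from C6. It reasoned that the imine nitrogen N2 would work in the opposite sense. The barrier was expected to be high for these reasons.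

Where along the path should the saddle point lie? The forecaster reasoned that the conjugated framework of the reactant would be given up for a cumulated one. It concluded that the product should be the less stable end, so that the transition state should be late. Both partial bonds were expected to be long, with the forming bond expected to be the shorter of the two.

Now to the optimised saddle point, beginning with the bond that is given up. The starting structure has a C7-C9 distance of 1.53 Å at the reactant end of the path, and at the top of the path the calculation finds a C7-C9 distance of 2.12 Å at the transition state. For this breaking bond, the forecast of 2.15 Å for C7-C9 is 0.03 Å longer than the calculated value and counts as a hit.

What of the new bond? The same geometry shows a C7-C6 distance of 2.35 Å, and the path ends on a C7-C6 distance of 1.55 Å at the product end of the path. The blind forecast of 2.05 Å for C7-C6 at the transition state is 0.30 Å shorter than the calculated value.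

How far have the two bonds come in electronic terms? A convention is needed here: by bond order is meant the Wiberg bond order in the IAO basis, by charge the IAO charge, at B3LYP-D3(BJ)/def2-SVP. The saddle point has C7-C9 with a bond order of 0.36 at the transition state and C7-C6 with a bond order of 0.24. In terms of progress, C7-C9 has covered 61% of the way to its product bond order, while C7-C6 has covered 26% of the way to its product bond order. The skeleton that carries the shift has C9-C1 with a bond order of 1.60, C9-N2 with a bond order of 1.83 and C1-C6 with a bond order of 1.11. As a measure of the whole, on average the two forming and breaking bonds stand at 44% of their change in bond order. Concerning the position of the transition state, the blind forecast that the transition state would be late does not hold: the saddle point is central.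

How high is the climb? The convention comes before the value: what follows is electronic energy at M06-2X/def2-TZVP on geometries from B3LYP-D3(BJ)/def2-SVP in the gas phase wherever nothing else is named, with each barrier counted from the minimum at the reactant end of the path. Between the two ends the computed path has a 13.1 kcal/mol reaction energy in electronic energy between the minima at the two ends of the path at M06-2X/def2-TZVP//B3LYP-D3(BJ)/def2-SVP in the gas phase. The shift of C7 comes out with a barrier of 82.3 kcal/mol in electronic energy above the minimum at the reactant end of the path at M06-2X/def2-TZVP//B3LYP-D3(BJ)/def2-SVP in the gas phase. As to that height, the blind forecast of 47.0 kcal/mol for the barrier in electronic energy above the minimum at the reactant end of the path at M06-2X/def2-TZVP//B3LYP-D3(BJ)/def2-SVP in the gas phase lies 35.3 kcal/mol under the calculated value.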